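Question: how high is the barrier for the addition of `CC(=O)[C:5]#[N+:8][O-:6]` to `[CH2:2]=[CH:9]c1cccnc1`, and how does the number move when the level of theory is changed on the same geometries?

Two bonds have to be made. C5-C2 forms between the carbon end of the three-atom unit C5, N8, O6 and the methylene end of the vinyl group. O6-C9 forms between the oxygen end and the vinyl carbon that bears the pyridyl ring. No bond is broken outright. In the drawn structures the triple bond C5-N8 drops to a double bond, and C2-C9 drops to a single bond. The formal charges on N8 and O6 are gone in the product `CC(=O)[C:5]1=[N:8][O:6][C@H:9](c2cccnc2)[CH2:2]1`, where C5 still carries the acetyl group. At the saddle point the reacting atoms C5, N8, O6, C9 and C2 form a ring of five atoms.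

The structures show which bonds change, but they give no energy. How high does the saddle point lie above the two reactants, and what does ring closure give back? A convention is needed here: what follows is electronic energy at B3LYP-D3(BJ)/def2-SVP in the gas phase wherever nothing else is named, with each barrier counted from the separated molecules. For the climb to the saddle point the calculation gives a barrier of 3.1 kcal/mol in electronic energy above the separated molecules at B3LYP-D3(BJ)/def2-SVP in the gas phase. For the whole step it gives a reaction energy of -45.2 kcal/mol in electronic energy between the separate, relaxed molecules of the two sides at B3LYP-D3(BJ)/def2-SVP in the gas phase.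

What happens when the functional is exchanged and the basis set is kept? The single points then yield a barrier of 7.4 kcal/mol in electronic energy above the separated molecules at ωB97X-D/def2-SVP//B3LYP-D3(BJ)/def2-SVP in the gas phase. According to the calculation, going from B3LYP-D3(BJ)/def2-SVP to ωB97X-D/def2-SVP//B3LYP-D3(BJ)/def2-SVP, in electronic energy in the gas phase, raises the barrier, counted from the separated molecules, by 4.3 kcal/mol. The step as a whole comes out with a reaction energy of -52.4 kcal/mol in electronic energy between the separate, relaxed molecules of the two sides at ωB97X-D/def2-SVP//B3LYP-D3(BJ)/def2-SVP in the gas phase.

What happens when the second functional is kept and the basis set is exchanged? The calculation now gives a barrier of 9.5 kcal/mol in electronic energy above the separated molecules at ωB97X-D/def2-TZVP//B3LYP-D3(BJ)/def2-SVP in the gas phase, and for the whole step a reaction energy of -48.4 kcal/mol in electronic energy between the separate, relaxed molecules of the two sides at ωB97X-D/def2-TZVP//B3LYP-D3(BJ)/def2-SVP in the gas phase. Set against the geometry's own level, the calculation finds that going from B3LYP-D3(BJ)/def2-SVP to ωB97X-D/def2-TZVP//B3LYP-D3(BJ)/def2-SVP, in electronic energy in the gas phase, raises the barrier, counted from the separated molecules, by 6.4 kcal/mol.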